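How do the two reactions drawn below compare, from the electronic barrier to the free energy?

Start with `C[C:2](=O)[CH:1](N)[C:13](N)=[O:5]`, the reactant of the first reaction, and then `[H]/[O+]=[C-:9]\[CH:6]=[CH:7]/[NH2:3]`, the reactant of the second reaction. The opening structure is an open chain. At one end a methyl group stands on the ketone carbon C2, which carries its own doubly bonded oxygen. C2 is joined to C1, and C1 bears a hydrogen and an amino group. C1 is also joined to C13, the carbon of an amide group, with O5 doubly bonded to C13 and a second amino group on that same carbon. C1 thus stands between two carbonyl carbons. The hydrogens of this molecule sit on the methyl group, on C1 and on the two amino groups.

The other structure is a chain of three carbons with an oxygen at one end and a nitrogen at the other. The oxygen bears a hydrogen and a formal positive charge, and it is doubly bonded to C9, which bears a formal negative charge. C9 is joined to C6, C6 bears H6, and a double bond links C6 to C7. C7 bears one further hydrogen and the amino group with N3. The hydrogens of this molecule sit on the oxygen, on C6, on C7 and on N3.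

The first reaction ends in `C[C:2](=O)[O:5]/[C:13](N)=[CH:1]/N`. The acetyl group now stands on O5. C1-C2 breaks and C2-O5 forms, which carries the acetyl group from carbon to oxygen. C1-C13 rises to a double bond and C13-O5 drops to a single bond. At the end C13 carries O5 and its amino group, and its double bond runs to C1, which keeps its hydrogen and its amino group. The amide group has gone: in its place stand an ester linkage at O5 and a carbon-carbon double bond with an amino group at each end. C1, C2, O5 and C13 are the reacting atoms, and at the transition state they form a ring of four atoms.

The second reaction ends in `O[C:9]#[C:6][CH2:7][NH2:3]`. C6-H6 breaks and C7-H6 forms, which carries H6 from C6 to the neighbouring carbon C7. C9-C6 rises to a triple bond and C7-C6 drops to a single bond. At the end the oxygen sits on C9 as a hydroxyl group and both formal charges have gone. C6 holds no hydrogen, and C7 is a saturated carbon bearing the former H6, its original hydrogen and the amino group with N3. Three of the five named atoms form a ring at the transition state, and a bond that changes lies outside it.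

The two drawings share several features. Both reactants are open chains with no ring as drawn, both bear oxygen and nitrogen, and both have an amino group on a carbon that takes part in the change. In each reaction one bond of the chain drops to a single bond while a neighbouring one gains order. They part in what moves. The first reaction carries a whole acetyl group, and its carbon-carbon bond breaks while a carbon-oxygen bond forms. The second reaction carries one hydrogen atom, and a carbon-hydrogen bond breaks while a new carbon-hydrogen bond forms. The hydrogens of the first reaction all stay on the atoms that carry them at the start. The first reactant has four carbons, two oxygens and two nitrogens and no formal charges; the second has three carbons, one oxygen, one nitrogen and a pair of opposite formal charges.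

Set against the drawings, one or more of the bonds that form or break in the second reaction end at a hydrogen atom, in the first reaction none does; both start from one molecule and end as one; the two are paired because their electronic barriers lie within 5.0 kcal/mol, their heavy atoms within three, they share no molecule and are not of one class.

The level is ωB97M-V/def2-TZVP on geometries from B3LYP-D3(BJ)/def2-SVP in the gas phase throughout; each barrier is counted from the minimum at the reactant end of the path. A frequency calculation at B3LYP-D3(BJ)/def2-SVP gives the zero-point and thermal terms; the temperature is 298.15 K.

The first reaction's barrier in kcal/mol: electronic energy 56.5; with zero-point energy 54.5; enthalpy 54.5; free energy (harmonic, 1 atm) 55.1; free energy (low modes after Grimme, 1 M) 54.7.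

The second reaction's barrier in kcal/mol: electronic energy 56.9; with zero-point energy 53.3; enthalpy 53.4; free energy (harmonic, 1 atm) 53.1; free energy (low modes after Grimme, 1 M) 53.2.

Moving the standard state from 1 atm to 1 M leaves both free-energy barriers as they are: in each reaction one species goes in and one saddle point comes out. Apart from the standard state, the last step moves the first reaction's barrier by -0.4 and the second's by +0.1 kcal/mol: the low modes' treatment after Grimme.

In electronic energy the two barriers lie within 1.0 kcal/mol of each other; in free energy (low modes after Grimme, 1 M) the first reaction's is the higher by 1.5 kcal/mol. Zero-point energy changes the first reaction's barrier less the second's by +1.6, the step to enthalpy by -0.1, the step to free energy by +0.9 and the last step by -0.5 kcal/mol: +1.9 kcal/mol in all, from -0.4 kcal/mol in electronic energy to +1.5 kcal/mol in free energy (low modes after Grimme, 1 M); a plus raises the first reaction's barrier against the second's. The largest of the four parts is that of zero-point energy; that step leads in 74 of every 100 pairs of this kind (a hydrogen at the changing bonds in one reaction alone; both from one molecule to one) chosen as this one is, computed alike, in which one step leads at all. With zero-point energy the second reaction's barrier changes by -3.6 and the first reaction's by -2.0 kcal/mol: the lower step is the second reaction's.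

C6-H6, the bond that breaks in the second reaction, sits on the middle carbon of the chain, between C9 and C7.

As drawn, the first reaction starts with eight bonds to hydrogen, the second with five. Above 2,500 cm-1 the first reaction has eight modes in the reactant and eight at the saddle point, the second five and four; in both the first count equals the number of bonds to hydrogen atoms; the second reaction has one such mode fewer at its saddle point and one bond to hydrogen that breaks, C6-H6; the first reaction has none fewer and none that breaks. The first reaction's zero-point step has +0.2 from the modes above 2,500 cm-1 and -2.2 kcal/mol from all other modes together, the second's -4.1 and +0.5 kcal/mol: the part of the modes above 2,500 cm-1 is the lower in the second reaction. As in 79 of 100 pairs of this kind, the reaction with a hydrogen among the atoms whose bonds form or break has the lower zero-point step; this share is counted over all pairs of the kind, and asks only which zero-point step is the lower. The modes above 2,500 cm-1 are the stretches of the bonds to hydrogen; in the second reaction the hydrogen whose bond breaks has no such stretch at the saddle point, and that stretch's zero-point energy comes off the barrier; of the gap of 4.3 kcal/mol that the modes above 2,500 cm-1 put between the two zero-point steps, all other modes together close 2.7 kcal/mol again.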